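Which bonds have to be made and broken in `C[C:2](=[O:4])/[CH:1]=[CH:8]\[O:6][SiH2:9]c1ccccn1>>C/[C:2]([O:4][SiH2:9]c1ccccn1)=[CH:1]/[CH:8]=[O:6]`? O4-Si9 forms. O6-Si9 breaks. As drawn, from left to right, this step is a 1,5-shift of a silyl group between the two oxygens of a silyl enol ether of a 1,3-dicarbonyl compound. Now read the two sides slowly, as you would at the board. On the left, O4 is the ketone oxygen on C2, the carbon that bears the methyl group, and O6 is the oxygen that joins C8 to silicon. On the right, O4 carries the silicon and O6 is an aldehyde oxygen on C8. Follow the chain that links the two oxygens: O4 to C2, C2 to C1, C1 to C8, C8 to O6. What happens along that chain? C2-C1 rises to a double bond and C8-O6 rises to a double bond. O4-C2 drops to a single bond and C1-C8 drops to a single bond. The silicon keeps its two hydrogens and its pyridine ring, which is attached through the carbon next to the nitrogen.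

Where do the structures come from? The saddle point and the minima on both sides were optimised at B3LYP-D3(BJ)/def2-SVP in the gas phase, and every other level you meet today is a single point on those geometries. So you have open questions. How high is the barrier for carrying silicon from O6 to O4? What reaction energy separates the two sides? And what does each of the other levels give for these numbers?

The level is B3LYP-D3(BJ)/def2-SVP in the gas phase and the energies are given in electronic energy, unless something else is named; a barrier is counted from the reactant at its lowest located minimum. For the geometry's own level, the calculation has a barrier in electronic energy above the reactant at its lowest located minimum at B3LYP-D3(BJ)/def2-SVP in the gas phase that comes to 6.4 kcal/mol. Beside it stands a 0.4 kcal/mol reaction energy in electronic energy between the separate, relaxed molecules of the two sides at B3LYP-D3(BJ)/def2-SVP in the gas phase.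

What happens if you hold the functional and change the basis set? That takes you to B3LYP-D3(BJ)/6-31G(d). On those geometries you find a barrier in electronic energy above the reactant at its lowest located minimum at B3LYP-D3(BJ)/6-31G(d)//B3LYP-D3(BJ)/def2-SVP in the gas phase that comes to 5.4 kcal/mol. The two sides are then separated by a 0.3 kcal/mol reaction energy in electronic energy between the separate, relaxed molecules of the two sides at B3LYP-D3(BJ)/6-31G(d)//B3LYP-D3(BJ)/def2-SVP in the gas phase.

Next, change functional and basis set at once, and take PBE0-D3(BJ)/def2-TZVP. Here the step has a barrier in electronic energy above the reactant at its lowest located minimum at PBE0-D3(BJ)/def2-TZVP//B3LYP-D3(BJ)/def2-SVP in the gas phase that comes to 5.0 kcal/mol. With it comes a 0.5 kcal/mol reaction energy in electronic energy between the separate, relaxed molecules of the two sides at PBE0-D3(BJ)/def2-TZVP//B3LYP-D3(BJ)/def2-SVP in the gas phase. In electronic energy in the gas phase, the change from B3LYP-D3(BJ)/def2-SVP to PBE0-D3(BJ)/def2-TZVP//B3LYP-D3(BJ)/def2-SVP lowers the barrier, counted from the reactant at its lowest located minimum, by 1.4 kcal/mol.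

What about M06-2X/def2-TZVP? You now read a barrier in electronic energy above the reactant at its lowest located minimum at M06-2X/def2-TZVP//B3LYP-D3(BJ)/def2-SVP in the gas phase that comes to 7.4 kcal/mol. The two sides stand apart by a 0.6 kcal/mol reaction energy in electronic energy between the separate, relaxed molecules of the two sides at M06-2X/def2-TZVP//B3LYP-D3(BJ)/def2-SVP in the gas phase. In electronic energy in the gas phase, the change from B3LYP-D3(BJ)/def2-SVP to M06-2X/def2-TZVP//B3LYP-D3(BJ)/def2-SVP moves the barrier, counted from the reactant at its lowest located minimum, by 1.0 kcal/mol, which counts as about the same.

Two levels remain, and you take ωB97X-D/6-311+G(d,p) next. Its single point brings a barrier in electronic energy above the reactant at its lowest located minimum at ωB97X-D/6-311+G(d,p)//B3LYP-D3(BJ)/def2-SVP in the gas phase that comes to 8.2 kcal/mol. Its partner is a 1.0 kcal/mol reaction energy in electronic energy between the separate, relaxed molecules of the two sides at ωB97X-D/6-311+G(d,p)//B3LYP-D3(BJ)/def2-SVP in the gas phase. In electronic energy in the gas phase, the change from B3LYP-D3(BJ)/def2-SVP to ωB97X-D/6-311+G(d,p)//B3LYP-D3(BJ)/def2-SVP raises the barrier, counted from the reactant at its lowest located minimum, by 1.8 kcal/mol.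

And the last one, ωB97M-V/def2-TZVP? The same two geometries and the saddle point yield a barrier in electronic energy above the reactant at its lowest located minimum at ωB97M-V/def2-TZVP//B3LYP-D3(BJ)/def2-SVP in the gas phase that comes to 6.2 kcal/mol. Alongside it you have a 0.7 kcal/mol reaction energy in electronic energy between the separate, relaxed molecules of the two sides at ωB97M-V/def2-TZVP//B3LYP-D3(BJ)/def2-SVP in the gas phase. In electronic energy in the gas phase, the change from B3LYP-D3(BJ)/def2-SVP to ωB97M-V/def2-TZVP//B3LYP-D3(BJ)/def2-SVP moves the barrier, counted from the reactant at its lowest located minimum, by 0.2 kcal/mol, which counts as about the same.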